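`Fc1ccc([N:5]=[N+:7]=[N-:9])cc1.N#CC[CH:8]=[CH2:6]>>N#CC[C@H:8]1[N:9]=[N:7][N:5](c2ccc(F)cc2)[CH2:6]1`

`Fc1ccc([N:5]=[N+:7]=[N-:9])cc1.O=[N+]([O-])[CH:8]=[CH2:6]>>O=[N+]([O-])[C@@H:8]1[N:9]=[N:7][N:5](c2ccc(F)cc2)[CH2:6]1`

The two reactions shown share their class: either one, taken from left to right as drawn, is a 1,3-dipolar cycloaddition of an azide to an alkene.

One group is swapped between the two structures: the cyanomethyl member carries a cyanomethyl group on C8 of the alkene, and the nitro member carries a nitro group there. The left-hand side of each reaction holds two molecules. One is the same azide in both members: a fluorophenyl ring bonded to N5, then N7 in the middle of the chain with a formal plus charge, and N9 at the end with a formal minus charge. The other is the alkene, with C6 as its methylene end and C8 as the carbon that bears the group.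

The right-hand side of each reaction holds one molecule, built around a five-membered ring that runs C8, N9, N7, N5, C6 and back to C8. Both members have the same two new bonds, N5-C6 and N9-C8. C6-C8 drops to a single bond, and as drawn N5-N7 drops to a single bond as well. The formal charges on N7 and N9 are gone.

The swapped group sits directly on C8, one of the atoms that takes a new bond, on both sides of each reaction. In the nitro member, the nitrogen of the nitro group is bonded straight to C8. In the cyanomethyl member, a methylene carbon is bonded to C8, and the cyano group stands on that methylene, one carbon away from C8.

Structures are not part of the comparison: reactants and products are those optimised at B3LYP-D3(BJ)/def2-SVP for both levels; reaction energies are ranked with their signs, the more negative being the lower, and not ranked at 1.0 kcal/mol or less apart; both reaction energies are defined alike: the difference between the separate, relaxed molecules of the two sides, with the left-hand side subtracted; the reaction energies compared are electronic ones, for the gas phase.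

At B3LYP-D3(BJ)/def2-SVP the reaction energy of the cyanomethyl member is -28.9 kcal/mol and that of the nitro member -26.6 kcal/mol: a difference of 2.3 kcal/mol, and the cyanomethyl member lies lower.

Taken at B3LYP-D3(BJ)/def2-TZVP, the reaction energy is -22.6 kcal/mol in the cyanomethyl member's case and -20.2 kcal/mol in the nitro member's; the two differ by 2.4 kcal/mol, with the cyanomethyl member the lower.

The nitro member's reaction energy less the cyanomethyl member's equals the energy of an exchange on paper, in which the nitro member's reaction runs forwards and the cyanomethyl member's backwards.

As the level changes, the cyanomethyl member's reaction energy shifts by +6.3 kcal/mol, the nitro member's by +6.4 kcal/mol; the difference reads +2.3 kcal/mol at B3LYP-D3(BJ)/def2-SVP and +2.4 kcal/mol at B3LYP-D3(BJ)/def2-TZVP and so changes by 0.1 kcal/mol.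

For this class the count runs over 490 pairs, which draw on 505 reactions: a reaction energy shifts by 6.8 kcal/mol in the median, a difference by 0.4 kcal/mol (sizes only); eight in ten differences change by 0.9 kcal/mol at most; for the 350 pairs that can be ranked at B3LYP-D3(BJ)/def2-SVP, the ranking at B3LYP-D3(BJ)/def2-TZVP is the same in 299, reversed in 1 and too close to call in 50; this pair is part of that count.

If a further pair from the class is to be judged, no correction is applied: the difference at B3LYP-D3(BJ)/def2-SVP is taken over at B3LYP-D3(BJ)/def2-TZVP, and eight times out of ten that misses by 0.9 kcal/mol or less; in 299 of the 350 ranked pairs the lower member stays the same; single reaction energies are shifted at least twice as much, 6.8 kcal/mol against 0.4 kcal/mol in the median; whether either level is right in itself, these counts do not say.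

Carried over unchanged, this pair's difference would be off by 0.1 kcal/mol, within the 0.9 kcal/mol allowed; the cyanomethyl member stays the lower member, at B3LYP-D3(BJ)/def2-SVP and at B3LYP-D3(BJ)/def2-TZVP.

How often such an estimate holds was counted on some computed cases of the class; for further cases it may hold less often.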